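The forecaster's first thought on seeing `C=[C:9]1[C-:1](O)[C:7](C)(C)[N@H+:5]1N` was that this should be an internal elimination. As drawn, the reactant is a four-membered ring made of C1, C7, N5 and C9. C1 carries the formal negative charge and a hydroxyl group. N5 carries the formal positive charge, one hydrogen and an amino group. C7 has two methyl groups, and C9 has the methylene group outside the ring. The product `C=[C:9]([C:1](O)=[C:7](C)C)[NH:5]N` is an open chain with no formal charges. N5-C7 breaks, and C1-C7 rises to a double bond.

Notes on the reasoning, kept short. The forecaster pictured the lone pair on C1 pushing toward C7 while N5 would take back the electron pair of the breaking bond. It reasoned that both charges should vanish in one motion, so the step should release a lot of energy. The forecaster argued that opening the small ring would add to that driving force. It thought that the bond from the fully substituted C7 to the cationic N5 should already be long and weak in the reactant. The forecaster judged that the methyl groups and the hydroxyl group would stabilise the double bond being made. It mistakenly assumed that the overlap between the lone pair and the breaking bond would be good from the start, when in fact the small ring holds the two poorly aligned in the reactant. From all this the forecaster concluded that the barrier should be very small, and that the saddle point should come early. It expected N5-C7 there to be stretched only somewhat beyond its reactant value.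

Now the calculation, geometry before energy. On the course of the reaction, the path runs in one stage. At the saddle point the reacting atoms form a ring of four atoms. The optimised structures have an N5-C7 distance of 1.56 Å at the reactant end of the path and an N5-C7 distance of 1.85 Å at the transition state. For that length, the forecast of 1.95 Å for N5-C7 was 0.10 Å too long, which counts as a hit.

How far has the bonding come at that point? A convention to keep in mind: the charges are IAO charges and the bond orders are of Wiberg's kind, in the IAO basis, at B3LYP-D3(BJ)/def2-SVP. The saddle point shows a bond order of 0.57 for N5-C7 at the transition state, a bond order of 1.10 for C1-C7 and a bond order of 1.36 for C1-C9. Put as progress, N5-C7 has made 33% of its change in bond order. The charges go in pairs. N5 carries 0.00 e on N5 at the reactant end of the path and -0.08 e on N5 at the transition state. C7 carries 0.15 e on C7 at the reactant end of the path and 0.18 e on C7 at the transition state. The blind forecast that the transition state would be early holds: the transition state is early.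

Energies come at the end, and they need their convention: barriers are counted from the minimum at the reactant end of the path; unless something else is named they are given in electronic energy, in the gas phase, at M06-2X/def2-TZVP//B3LYP-D3(BJ)/def2-SVP. Across the whole step the computed result is a reaction energy of -59.4 kcal/mol in electronic energy between the minima at the two ends of the path at M06-2X/def2-TZVP//B3LYP-D3(BJ)/def2-SVP in the gas phase. On the geometry level itself there is a barrier in electronic energy above the minimum at the reactant end of the path at B3LYP-D3(BJ)/def2-SVP in the gas phase that comes to 7.5 kcal/mol. A second functional yields a barrier in electronic energy above the minimum at the reactant end of the path at ωB97M-V/def2-TZVP//B3LYP-D3(BJ)/def2-SVP in the gas phase that comes to 10.3 kcal/mol. The reference value for these notes is a barrier in electronic energy above the minimum at the reactant end of the path at M06-2X/def2-TZVP//B3LYP-D3(BJ)/def2-SVP in the gas phase that comes to 10.3 kcal/mol. Regarding the height of the climb, the blind forecast of 5.0 kcal/mol for the barrier in electronic energy above the minimum at the reactant end of the path at M06-2X/def2-TZVP//B3LYP-D3(BJ)/def2-SVP in the gas phase was 5.3 kcal/mol too low.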